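`C[C:1](C)=[C:3](O)/[C:4](N)=[C:5](/C)N`

A: Start with the groups. C1 carries two methyl groups and is double-bonded to C3, which bears a hydroxy group. C3 is joined to C4, which bears an amino group, and C4 is double-bonded to C5, which carries a methyl group and a second amino group.

B: Write the whole change down.

A: The step is `C[C:1](C)=[C:3](O)/[C:4](N)=[C:5](/C)N>>C[C:1]1(C)[C:3](O)=[C:4](N)[C:5]1(C)N`.

B: Which bonds are involved?

A: C5-C1 forms, and that is the one new bond. C3-C1 drops to a single bond, C3-C4 rises to a double bond, and C4-C5 drops to a single bond. Nothing breaks outright.

B: And the ring?

A: The product has a four-membered ring. Its members are C1, C3, C4 and C5, with the double bond between C3 and C4. The hydroxy group and one amino group sit on that double bond. C1 keeps its two methyl groups, and C5 keeps its methyl group and its amino group, both now saturated ring carbons.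

B: What would one expect from the structures alone, with no calculation at hand?

A: The forecaster reasoned that the two terminal carbons would meet in a single concerted event with one transition state. It thought the new bond between two fully substituted carbons would be costly. It expected the open diene to enjoy its conjugation and the help of its donor groups, while the product should keep less of that help. The forecaster concluded that the reaction should run uphill.

B: And the transition state?

A: The forecaster reasoned that part of the cost of the ring should already be paid there. It thought the groups on the two ends would do little to lower that cost. It expected a late transition state resembling the product, since the reaction should run uphill. The forecaster guessed a figure for the barrier from that cost.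

B: Then let us walk the path. On what terms?

A: Energies are given in electronic energy at B3LYP-D3(BJ)/def2-SVP in the gas phase, unless something else is named, and a barrier is counted from the minimum at the reactant end of the path. Bond orders are Wiberg bond orders in the IAO basis.

B: The atoms to watch are C1 and C5. How far apart are they at a point on the climb?

A: In the calculation, at 24% of the stretch of the path in which the bonds change the electronic energy at B3LYP-D3(BJ)/def2-SVP in the gas phase is 31.3 kcal/mol above the minimum at the reactant end of the path, with C5-C1 at 2.71 Å (bond order 0.13).

B: Where does the saddle point lie?

A: The transition state comes at 63% of the stretch of the path in which the bonds change.

B: At what point of the stretch does C5-C1 reach its midway mark?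

A: C5-C1 is half changed at 65% of that stretch.

B: What do C1 and C5 look like at the saddle point?

A: At 63% of the stretch of the path in which the bonds change the electronic energy at B3LYP-D3(BJ)/def2-SVP in the gas phase is 43.9 kcal/mol above the minimum at the reactant end of the path, with C5-C1 at 2.28 Å (bond order 0.44). At 63% of that stretch the path is not yet at its end: the energy there lies 31.7 kcal/mol above the minimum at the product end of the path. Next comes a reaction energy of 12.2 kcal/mol in electronic energy between the minima at the two ends of the path at B3LYP-D3(BJ)/def2-SVP in the gas phase.

B: How tall is the pass?

A: The climb comes out as a 43.9 kcal/mol barrier in electronic energy above the minimum at the reactant end of the path at B3LYP-D3(BJ)/def2-SVP in the gas phase. Right beside it stands a 46.2 kcal/mol barrier in electronic energy above the minimum at the reactant end of the path at ωB97M-V/def2-TZVP//B3LYP-D3(BJ)/def2-SVP in the gas phase.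

B: Now the forecast, item by item.

A: The blind forecast of 42.0 kcal/mol for the barrier in electronic energy above the minimum at the reactant end of the path at B3LYP-D3(BJ)/def2-SVP in the gas phase came out 1.9 kcal/mol too low, which counts as a hit. As for the placing of the transition state, the blind forecast that the transition state would be late does not hold: judged by how far the bond changes have come, the transition state is central. On the shape of the path, the forecast that the path would run in one stage holds: the path has a single stage.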